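`O=[C:7]1[CH2:3][CH:2]=[CH:1][C@H:4](c2ccccc2Cl)[O:9]1`

How does this ring lose carbon dioxide, and what does the calculation say about the way it happens?

Start with the bonds. Two ring bonds have to go: C3-C7 breaks and C4-O9 breaks. No new connection between two atoms is made anywhere in this step; what changes besides those two breaks lies between atoms that are already joined. C3-C2 rises to a double bond, C1-C4 rises to a double bond and O9-C7 rises to a double bond, while C2-C1 drops to a single bond.

Now put those changes on the structure. The reactant is `O=[C:7]1[CH2:3][CH:2]=[CH:1][C@H:4](c2ccccc2Cl)[O:9]1`, and its ring has six atoms: O9, C7, C3, C2, C1 and C4, then back to O9. C7 is the carbonyl carbon; it carries a doubly bonded oxygen outside the ring and is joined to O9 inside it. C3 is a methylene group, C2 and C1 hold the one double bond of the ring, and C4 carries a hydrogen and a chlorophenyl group, with the chlorine on the aromatic carbon next to the point of attachment. Cut C3-C7 and C4-O9 and the ring comes apart into two pieces of chemistry. One is C7 with its two oxygens, which leaves as `O=C=O`. The other is the chain of four carbons C4, C1, C2 and C3, which stays with its chlorophenyl group as the diene `[CH2:3]=[CH:2]/[CH:1]=[CH:4]/c1ccccc1Cl`. Read along that chain, the one double bond between C2 and C1 has given way to two, at C3-C2 and at C1-C4. None of the bonds of the chlorophenyl ring changes.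

The step drawn here, read from left to right, is a retro-hetero-Diels-Alder loss of carbon dioxide from a 3,6-dihydro-2-pyranone to a diene.

The drawing shows where the atoms start and where they finish, and it leaves the route open. Where on the path does the transition state lie? Do the two breaking bonds go together, or one after the other? And how high is the barrier?

We need two conventions to walk the path. Bond orders are Wiberg bond orders in the IAO basis and charges are IAO charges. Unless something else is named, an energy here is an electronic energy at B3LYP-D3(BJ)/def2-SVP in the gas phase, and a barrier is counted from the minimum at the reactant end of the path.

Look now at the two bonds that tie the departing atoms to the carbon chain, C3-C7 on the carbon side and C4-O9 on the oxygen side. 3% into the stretch of the path in which the bonds change, the electronic energy at B3LYP-D3(BJ)/def2-SVP in the gas phase stands at 10.6 kcal/mol above the minimum at the reactant end of the path; C3-C7 is 1.52 Å long (bond order 0.95), C4-O9 is 1.57 Å long (0.83).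

Stay with the same two bonds and take up the question of the transition state. The transition state comes at 55% of the stretch of the path in which the bonds change, and judged by how far the bond changes have come, the transition state is central. Read the lengths and bond orders of the two bonds again at that saddle point. 55% into the stretch of the path in which the bonds change, the electronic energy at B3LYP-D3(BJ)/def2-SVP in the gas phase stands at 32.5 kcal/mol above the minimum at the reactant end of the path; C3-C7 is 1.73 Å long (bond order 0.66), C4-O9 is 2.22 Å long (0.25). The point at 55% of that stretch is not the path's end: its energy stands 36.4 kcal/mol above the minimum at the product end of the path. The step comes out with a reaction energy in electronic energy between the minima at the two ends of the path at B3LYP-D3(BJ)/def2-SVP in the gas phase that comes to -3.9 kcal/mol.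

How high is the barrier, then? The calculation gives a barrier in electronic energy above the minimum at the reactant end of the path at B3LYP-D3(BJ)/def2-SVP in the gas phase that comes to 32.5 kcal/mol. Beside it stands a barrier in electronic energy above the minimum at the reactant end of the path at ωB97M-V/def2-TZVP//B3LYP-D3(BJ)/def2-SVP in the gas phase that comes to 39.6 kcal/mol.

That leaves the question of sequence for the two breaking bonds. The path has a single stage, and along the path C4-O9 changes before C3-C7. C4-O9 reaches half of its change at 40% of the stretch of the path in which the bonds change, and C3-C7 reaches half of its change at 65% of that stretch.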